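The reactant, `C[N:7]1[C:6](=[O:5])[C:9](=O)[C:4](Cl)=[C:1]1c1cccc(Cl)c1`, is a five-membered ring of one nitrogen and four carbons. In the labelled drawing, N7 carries a methyl group and is joined to C6 and to C1. C6 carries the carbonyl oxygen O5, and its other neighbour in the ring is C9, a second carbonyl carbon. C9 is joined to C4, which carries a chlorine atom, and C4 is double-bonded to C1, which carries a chlorophenyl group. C6 therefore stands between the ring nitrogen and a neighbouring carbonyl group, and C1 links the nitrogen to the chlorine-bearing ring carbon.

The reaction as drawn is `C[N:7]1[C:6](=[O:5])[C:9](=O)[C:4](Cl)=[C:1]1c1cccc(Cl)c1>>C/[N:7]=[C:1](\c1cccc(Cl)c1)[C:4](Cl)=[C:9]=O.[C-:6]#[O+:5]`. The step drawn here, read from left to right, is a loss of carbon monoxide from a pyrrole-2,3-dione to an imidoylketene.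

Two bonds break, N7-C6 and C6-C9, and both of them meet at C6. C6 and O5 leave as carbon monoxide, `[C-]#[O+]`. The ring is gone in the other fragment, `C/[N:7]=[C:1](/[C:4](Cl)=[C:9]=O)c1cccc(Cl)c1`, where the chain runs from N7 through C1 and C4 to C9. N7 still carries the methyl group, C1 keeps the chlorophenyl group, C4 keeps the chlorine atom and C9 keeps its oxygen. In that chain N7-C1 rises to a double bond, C4-C1 drops to a single bond and C9-C4 rises to a double bond, while in the carbon monoxide C6-O5 rises to a triple bond. The path runs in one stage.

Energies are given in electronic energy at B3LYP-D3(BJ)/def2-SVP in the gas phase, unless something else is named, and a barrier is counted from the minimum at the reactant end of the path. By bond order is meant the Wiberg bond order in the IAO basis, by charge the IAO charge. Attention goes to C6 and its two ring neighbours, N7 and C9. 1% into the stretch of the path in which the bonds change, the electronic energy at B3LYP-D3(BJ)/def2-SVP in the gas phase stands at 10.3 kcal/mol above the minimum at the reactant end of the path; N7-C6 is 1.42 Å long (bond order 1.08), C6-C9 is 1.70 Å long (0.78).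

Where does the transition state lie? The transition state lies at 61% of the stretch of the path in which the bonds change. How high does it stand? The calculation gives a barrier in electronic energy above the minimum at the reactant end of the path at B3LYP-D3(BJ)/def2-SVP in the gas phase that comes to 50.3 kcal/mol. Beside it stands a barrier in electronic energy above the minimum at the reactant end of the path at ωB97M-V/def2-TZVP//B3LYP-D3(BJ)/def2-SVP in the gas phase that comes to 47.3 kcal/mol. How far have the two breaking bonds changed at that saddle point? The two breaking bonds have made 77% of their change in bond order at the transition state, on average: by that measure (under 40% early, over 60% late) it is late; where it lies on the way, in per cent of the stretch, is another measure.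

The atoms to read next are again N7, C6 and C9. 76% into the stretch of the path in which the bonds change, the electronic energy at B3LYP-D3(BJ)/def2-SVP in the gas phase stands at 49.3 kcal/mol above the minimum at the reactant end of the path; N7-C6 is 2.32 Å long (bond order 0.17), C6-C9 is 2.50 Å long (0.10). At 76% of that stretch the path is not yet at its end: the energy there lies 6.8 kcal/mol above the minimum at the product end of the path. The step has a reaction energy in electronic energy between the minima at the two ends of the path at B3LYP-D3(BJ)/def2-SVP in the gas phase that comes to 42.5 kcal/mol. On the same geometries the more reliable ωB97M-V/def2-TZVP gives this step a reaction energy of +33.7 kcal/mol.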